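In the step `C1(S[C@@](C[C:1]#[CH:7])(C(O)=C1C)C)=O.C1CC([N:6]=[N+:3]=[N-:5])CCC1>>C1C(CCCC1)[n:6]1[n:3][n:5][cH:7][c:1]1C[C@@]1(C)C(O)=C(C)C(S1)=O`, C7-N5 and C1-N6 have to be made, and the drawing shows no bond that breaks. C7 is the terminal alkyne carbon and bears one hydrogen. C1 is the internal alkyne carbon, and a methylene group joins it to the quaternary ring carbon of the substrate. That ring has five members, among them one sulfur atom, and it carries a hydroxyl group, a carbonyl group and two methyl groups. In the cyclohexyl azide, N6 bears the cyclohexyl group, N3 is the central nitrogen and N5 the terminal one. C7-C1 is drawn as a triple bond in the substrate, and N6-N3 and N3-N5 are drawn as double bonds in the azide. In the product, N6 carries the cyclohexyl group and is bonded to C1, the carbon with the methylene group. This is a cycloaddition of an azide to a terminal alkyne that gives the 1,5-triazole.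

Here, charges and Wiberg bond orders are from GFN2-xTB. Several questions are open. At the transition state, which of the two new bonds is the longer? What bond orders do the new bonds and the drawn multiple bonds have there? Which partner gives up charge? How high is the barrier? Behind energies and geometries stands a neural network potential named OrbMol v2. The potential approximates ωB97M-V with def2-TZVPD. A small network taught on similar steps at the potential's target DFT level corrected both geometries and energies.

On the first question, C1-N6 at the transition state, 2.17 Å, is longer than C7-N5, 2.06 Å. The product has C7-N5 at 1.35 Å at the product end and C1-N6 measuring 1.36 Å at the product end of the path. Returning to the saddle point, the two new bonds carry a bond order of 0.33 for C7-N5 in the transition state and a bond order of 0.25 for C1-N6. On the alkyne side there is a bond order of 2.53 for C7-C1; on the azide side, a bond order of 1.49 for N6-N3 and a bond order of 2.02 for N3-N5. As for the charge between the partners, the substrate has given up electron density at the saddle point, and the cyclohexyl azide has taken up electron density at the transition state.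

The energies remain. Barriers count from the complex of both partners, as gas-phase electronic energy. The calculation puts the step at an activation barrier of 26.6 kcal/mol. For the overall step, the computed result is an energy change of -65.4 kcal/mol from one end of the path to the other. The barrier counts from one conformer and arrangement of the partners, and a lower one may exist.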